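`[O:3]=[CH2:7].C1CC(/[CH:6]=[O+:8]\[O-:5])C1`

On seeing the structures, the forecaster thought of a dipole adding across a carbon-oxygen double bond to close a ring. The forecaster reasoned that the terminal oxygen O5 was the strongly nucleophilic end of the dipole. It reasoned that C7 was an open and electrophilic carbonyl carbon, so that O5-C7 should be the tighter contact at the transition state. C6-O3 was expected to stay long, since the forecaster thought the carbonyl oxygen a weak nucleophile. The cyclobutyl group on C6 was expected to make C6 somewhat poorer as an electrophile and so to stretch that contact further.

What did the forecaster make of the position of the transition state? The forecaster argued that two new single bonds in a cyclic peroxide should release a great deal of energy. From that it inferred that the saddle point should come early, with the reactants still looking much like themselves.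

And the barrier? The forecaster thought that additions of this kind should run almost without a climb on the electronic surface. It expected the alkyl group next to O5 to add something, so that a positive barrier should remain.

Before any number, the drawn structures deserve a plain reading. The whole step is `[O:3]=[CH2:7].C1CC(/[CH:6]=[O+:8]\[O-:5])C1>>C1CC([C@H:6]2[O:3][CH2:7][O:5][O:8]2)C1`. As for the names, partner A is `[CH2:7]=[O:3]`, which bears O3 and C7, and partner B is `[O-:5]/[O+:8]=[CH:6]\C1CCC1`, which bears O5, C6 and O8. In the product, `C1CC([C@H:6]2[O:3][CH2:7][O:5][O:8]2)C1`, the atoms C6, O3, C7, O5 and O8 make up a ring of five, and the cyclobutyl ring still hangs on C6. Two bonds form: C6-O3 closes and O5-C7 closes. C6-O8 drops to a single bond, and O3-C7 drops to a single bond as well.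

How long is the contact between the dipole's carbon and the carbonyl oxygen at the saddle point? The optimised structure has C6-O3 measuring 2.29 Å at the transition state, against C6-O3 measuring 1.42 Å at the product end of the path. On this distance, the blind forecast of 2.40 Å for C6-O3 at the transition state is 0.11 Å longer than the calculated value and counts as a hit.

What of the other contact, from the terminal oxygen to the methylene carbon? Here the calculation finds O5-C7 measuring 2.10 Å, and the path ends with O5-C7 measuring 1.41 Å at the product end of the path. The blind forecast of 2.05 Å for O5-C7 at the transition state is 0.05 Å shorter than the calculated value and counts as a hit.

Which motion carries the system over the saddle point? The structure shows a single imaginary frequency of 170i cm-1. Within that motion, of the stretching of the two forming bonds in the imaginary mode, C6-O3 makes up 56%, and of the stretching of the two forming bonds in the imaginary mode, O5-C7 makes up 44%.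

How far has the bonding changed there? A word on the measures: the charges are IAO charges and the bond orders are of Wiberg's kind, in the IAO basis, at B3LYP-D3(BJ)/def2-SVP. In these terms C6-O3 has covered 11% of the way to its product bond order at the transition state, and O5-C7 has covered 17% of the way to its product bond order. The two old double bonds stand at a C6-O8 bond order of 1.46 and an O3-C7 bond order of 1.68. On average the two forming bonds stand at 14% of their change in bond order. Where the saddle point lies along the path: the blind forecast that the transition state would be early holds: the saddle point is early.

Does charge pass between the two molecules? In the calculation, partner A has taken up 0.13 e of charge at the transition state.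

How high is the saddle point? The convention comes before the energies: what follows is electronic energy at ωB97M-V/def2-TZVP on geometries from B3LYP-D3(BJ)/def2-SVP in the gas phase wherever nothing else is named, with each barrier counted from the separated molecules. The end of the path is marked by a -56.5 kcal/mol reaction energy in electronic energy between the separate, relaxed molecules of the two sides at ωB97M-V/def2-TZVP//B3LYP-D3(BJ)/def2-SVP in the gas phase. At the geometry level the height can be taken apart: the 2.8 kcal/mol of electronic energy to distort partner A, the 5.8 kcal/mol of electronic energy to distort partner B and the electronic interaction energy of -19.9 kcal/mol between them add up to the barrier of -11.3 kcal/mol in electronic energy above the separated molecules at B3LYP-D3(BJ)/def2-SVP in the gas phase. The single-point energies then give a barrier in electronic energy above the separated molecules at ωB97M-V/def2-TZVP//B3LYP-D3(BJ)/def2-SVP in the gas phase that comes to -8.7 kcal/mol. Concerning that height, the blind forecast of 3.5 kcal/mol for the barrier in electronic energy above the separated molecules at ωB97M-V/def2-TZVP//B3LYP-D3(BJ)/def2-SVP in the gas phase lies 12.2 kcal/mol over the calculated value.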